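From `N[CH:6]=O.O=C1O[NH:3][C:4]1=O>>N[C:6](=O)[NH:3]OC(=O)[CH:4]=O`: C4-H6 and N3-C6 have to form, C6-H6 and N3-C4 have to break. This step is classed by the bonds that change in it: a carbon-hydrogen bond forms, a carbon-nitrogen bond forms, a carbon-hydrogen bond breaks and a carbon-nitrogen bond breaks; the other members are steps that start from two molecules, taken from a public data set and computed anew, that share this pattern. The sorting looks at the changing bonds and at which of them share an atom, at nothing beyond in the molecules; the members hold up to 9 non-hydrogen atoms.

One molecule, `N[CH:6]=O`, is formamide: C6 is a carbonyl carbon that carries an amino group and the hydrogen H6. The other molecule, `O=[C:4]1[NH:3]OC1=O`, is a four-membered ring made of two adjacent carbonyl carbons, a nitrogen and an oxygen. C4 is one of those carbonyl carbons, bonded to N3 and to its carbonyl neighbour; that neighbour is bonded to the ring oxygen, and the ring oxygen is bonded to N3. N3 carries one hydrogen. Both carbons that exchange a partner here, C4 and C6, are carbonyl carbons, and the atom handed to C6 is a ring nitrogen with an oxygen on it. At the saddle point C4, H6, C6 and N3 form a ring of four atoms. The product `N[C:6](=O)[NH:3]OC(=O)[CH:4]=O` is an open chain: the new bond N3-C6 places N3 on the carbon bearing the amino group, and C4 is now a chain-end carbonyl carbon bearing the former H6.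

Gas phase, electronic energies, barriers from the separated molecules; the geometries come from B3LYP-D3(BJ)/def2-SVP. At M06-2X/def2-TZVP this step's barrier is 58.8 kcal/mol, at ωB97M-V/def2-TZVP 58.9 kcal/mol: a move by +0.1 kcal/mol. The class's own record, 60 steps computed alike: a median move of +1.0 kcal/mol, eight of ten from -0.5 kcal/mol to +1.5 kcal/mol: this step lies inside that span. The class's median move, +1.0 kcal/mol, is smaller than the allowance, so it is the allowance that counts; for a next step computed alike expect the barrier at ωB97M-V/def2-TZVP within 1.5 kcal/mol of its barrier at M06-2X/def2-TZVP plus the class's median: eight of ten or more of the counted steps lay inside. With nothing added this step's barriers at M06-2X/def2-TZVP and at ωB97M-V/def2-TZVP lie 0.1 kcal/mol apart; adding the median gives 59.8 kcal/mol and leaves 0.9 kcal/mol: within the allowance; here the barrier at M06-2X/def2-TZVP taken as it is lies nearer than the sum. The 60 steps counted include this step.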